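Reacting atoms first, straight off the drawing: `C[BH-:4](C)[N+:2](C1OCCO1)=[CH2:3]>>C[B:4](C)[N:2](C1OCCO1)[CH3:3]`. In the reactant, B4 carries two methyl groups and H4, and its fourth bond goes to N2. B4 has the formal minus charge. N2 has the formal plus charge and three neighbours: B4 by a single bond, the methylene carbon C3 by a double bond, and a ring carbon by a single bond. C3 carries nothing beyond its two hydrogens and N2. The ring carbon on N2 sits between two oxygens and carries one hydrogen. That ring has five atoms: this carbon, the two oxygens, and two methylene carbons that join the oxygens to each other. The reactant is one molecule, with boron and nitrogen directly bonded. In this one step H4 moves from boron to carbon: B4-H4 breaks, H4-C3 forms, and C3-N2 drops to a single bond. New in the product: C3 is a methyl carbon with three hydrogens, B4 bears three groups, and N2 and B4 are both neutral as drawn.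

A card (the numbers of one class's reactions, counted together) of this reaction's class rests on 37 reactions that we have computed ourselves; each is, as drawn, a hydride shift from boron to carbon in the Lewis adduct of a borane and an imine; all of them start from the adduct of borane or dimethylborane and an imine of formaldehyde, and have their barrier counted from that adduct, not from the free reactants. Electronic energies throughout, at ωB97M-V/def2-TZVP//B3LYP-D3(BJ)/def2-SVP in the gas phase; barriers are measured from the minimum at the reactant end of the path. From 22.3 kcal/mol to 27.5 kcal/mol run the middle eight tenths of the card's barriers; the median of all is 25.5 kcal/mol. The card's test on itself: each member is left out in turn and given the median of the others; the mean absolute error is 1.9 kcal/mol, and 68% of the estimates lie within two kcal/mol. The card's estimate for this reaction, made without it, comes to 25.6 kcal/mol. Computed for this reaction itself, the barrier is 24.1 kcal/mol. Against the card's middle eight tenths this barrier lies inside the span. The estimate stands 1.5 kcal/mol too high, which is smaller than the 1.9 kcal/mol that the card errs by on the mean. At the saddle point, in eight of ten of the card's reactions H4-C3 measures between 1.89 Å and 2.07 Å; the card's estimate is 1.95 Å, the calculated length 1.97 Å; in eight of ten of the card's reactions B4-H4 measures between 1.25 Å and 1.27 Å; the card's estimate is 1.26 Å, the calculated length 1.27 Å.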